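Look at the reactant `C[C:3](C)([C:1]#N)[CH:6](O)[C:5](N)=O` and see what sits on the reacting atoms. C3 is a quaternary carbon: it carries two methyl groups, the cyano group through C1, and the neighbouring carbon C6. C6 carries a hydroxyl group and a hydrogen, and it is joined to C5, the carbonyl carbon of a primary amide. The products are `C[C:3](C)=[CH:6]O` and `N#[C:1][C:5](N)=O`.

Which bonds have to change? C3-C1 breaks and C6-C5 breaks. C5-C1 forms. C3-C6 rises to a double bond. You can see that the cyano group moves from C3 to C5 while the chain is cut at C6. The reacting atoms C1, C3, C6 and C5 make a ring of four atoms at the transition state.

What would you say from the structures alone? A forecaster who saw only the structures reasoned that the lone pair of the hydroxyl oxygen should push into the growing double bond as the two old bonds give way. It thought that the amide carbonyl carbon would take up the migrating cyano carbon. The forecaster judged the four-membered arrangement unfavourable, and it reasoned that nothing outside the molecule would help, so it expected a large barrier. The forecaster pictured C1 leaning toward C5, and it expected the new bond to be largely made while the cut at C6 would trail. The forecaster concluded that the path would run in two stages through one transition state. It reasoned that bond making and bond breaking should overlap yet be displaced, so the transition state would be central.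

Now walk along the computed path. Two conventions come at the start. For the energies, what follows is electronic energy at B3LYP-D3(BJ)/def2-SVP in the gas phase wherever nothing else is named, with each barrier counted from the minimum at the reactant end of the path. For the bonds, by bond order is meant the Wiberg bond order in the IAO basis.

Start at the reactant end of the stretch and look at the three bonds around the cyano carbon and the amide carbon: at 1% of the stretch of the path in which the bonds change the electronic energy at B3LYP-D3(BJ)/def2-SVP in the gas phase is 31.8 kcal/mol above the minimum at the reactant end of the path, with C5-C1 at 2.25 Å (bond order 0.06), C3-C1 at 1.66 Å (0.91), C6-C5 at 1.53 Å (0.93).

Next, move to the region of the top and look at the same three bonds again. There, at 50% of that stretch the energy is 84.0 kcal/mol, with C5-C1 at 1.73 Å (bond order 0.66), C3-C1 at 2.20 Å (0.18), C6-C5 at 1.65 Å (0.74).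

Where does the transition state lie? In the calculation, the transition state comes at 46% of the stretch of the path in which the bonds change. The blind forecast that the transition state would be central holds: judged by how far the bond changes have come, the transition state is central.

Do the bonds change one after the other? Take the two bonds at the amide carbon. The forecast that C5-C1 would change before C6-C5 along the path holds: along the path C5-C1 changes before C6-C5. For the cyano carbon's old bond and the cut at C6, along the path C6-C5 lags behind C3-C1.

How many stages does the path have? The blind forecast that the path would run in two stages does not hold: the path has a single stage.

How high is the top? The path passes over a barrier in electronic energy above the minimum at the reactant end of the path at B3LYP-D3(BJ)/def2-SVP in the gas phase that comes to 84.5 kcal/mol. On the same geometries, the second method yields a barrier in electronic energy above the minimum at the reactant end of the path at ωB97M-V/def2-TZVP//B3LYP-D3(BJ)/def2-SVP in the gas phase that comes to 86.4 kcal/mol. As to the height, the blind forecast of 48.0 kcal/mol for the barrier in electronic energy above the minimum at the reactant end of the path at B3LYP-D3(BJ)/def2-SVP in the gas phase came out 36.5 kcal/mol too low.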